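In `FC(F)(F)[C:6]#[N+:1][O-:8].COc1ccc(C[C:4]#[CH:2])cc1>>COc1ccc(C[c:4]2[c:6](C(F)(F)F)[n:1][o:8][cH:2]2)cc1` the bonds to be made are C6-C4 and O8-C2, and the bonds to be reduced in order are C6-N1 and C4-C2. The step drawn here, read from left to right, is a 1,3-dipolar cycloaddition of a nitrile oxide to an alkyne.

The nitrile oxide `[O-:8][N+:1]#[C:6]C(F)(F)F` is a three-atom chain of C6, N1 and O8. C6 is joined to N1 by a triple bond and carries the trifluoromethyl group as its one substituent. N1 bears a formal positive charge and is singly bonded to O8, which bears a formal negative charge. The alkyne `[CH:2]#[C:4]Cc1ccc(OC)cc1` has its triple bond between C2 and C4 at the end of the carbon chain. C2 is the terminal carbon and carries one hydrogen. C4 carries a methylene group, and that methylene links it to a benzene ring with a methoxy group at the para position. The trifluoromethyl group, the methylene group, the benzene ring and the methoxy group all lie outside the reacting atoms, and none of their bonds is on the list of changes.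

The drawn pairing joins the two ends of the chain to the two alkyne carbons: C6 to the substituted carbon C4, and O8 to the terminal carbon C2. C6-N1 drops to a double bond, and C4-C2 drops to a double bond. At the saddle point C6, N1, O8, C2 and C4 form a ring of five atoms.

The product is an isoxazole, a neutral aromatic five-membered ring holding one oxygen and one nitrogen next to each other. In it C6 bears the trifluoromethyl group, C4 bears the methoxybenzyl group, and C2 keeps its hydrogen.

In this class two molecules meet at the saddle point; level, geometries and harmonic frequencies: B3LYP-D3(BJ)/def2-SVP; ideal gases, 298.15 K, 1 atm each; barriers count from the separated molecules. From electronic to Gibbs free energy a barrier adds three changes: zero-point energy, thermal enthalpy, and entropy times minus the temperature. 7.2 kcal/mol in electronic energy, 22.8 kcal/mol in free energy: a correction of +15.6 kcal/mol. Two molecules become one unit at the saddle point, so free motion turns into vibration: the entropy term alone comes to +15.4 kcal/mol. Four in five of 118 counted reactions of the class show a correction from +11.8 kcal/mol to +15.2 kcal/mol, median +13.4 kcal/mol; here it lies over that range. A margin of 1.8 kcal/mol around the electronic barrier plus 13.4 kcal/mol took in at least four in five of these reactions: keep it for a further reaction. 7.2 kcal/mol plus 13.4 kcal/mol makes 20.6 kcal/mol; computed: 22.8 kcal/mol; the gap, 2.2 kcal/mol, lies outside the margin.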